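Student: When the ketene meets the formyl carbodiimide, which of the two new bonds closes the ring, and how high is the climb?

Let us begin with what is drawn. The ketene `O=[C:2]=[CH2:6]` has a methylene end, C6, joined to the central carbon C2, and C2 also bears the cumulated carbonyl oxygen. The partner `N=[C:5]=[N:8][CH:1]=[O:9]` has the carbon C5 between two nitrogens. One of these is an unlabelled imine nitrogen carrying a hydrogen. The other is N8, which is joined to the formyl carbon C1, and C1 carries the oxygen O9. The product `[H]/N=[C:5]1\[N:8]=[CH:1][O:9][C:2](=O)[CH2:6]1` is a ring of six atoms with the imine nitrogen and the old ketene oxygen left outside it. To get there, C6-C5 forms and C2-O9 forms. In the drawings C6-C2 drops to a single bond, C1-O9 drops to a single bond, C1-N8 rises to a double bond, and C5-N8 drops to a single bond.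

What would one expect from these drawings alone? The forecaster reasoned that C2 is the electrophilic site of the ketene and that O9 could offer a lone pair to it. It reasoned that this contact would come before the carbon-carbon one. The forecaster pictured negative charge collecting on C6 and positive charge spreading over C5, N8 and C1, which would then be relieved by C6 bonding to C5. It therefore expected the second closure in a separate phase behind the one saddle, giving a path in two stages. With one bond largely made and the other still long, the saddle should sit in the middle of the overall change. The forecaster thought that both reacting sites are activated, so the barrier should come out below that of an all-carbon cycloaddition.

Now we walk the path. Two conventions are needed for that: the bond orders are of Wiberg's kind, in the IAO basis, and energies are given in electronic energy at B3LYP-D3(BJ)/def2-SVP in the gas phase, unless something else is named, and a barrier is counted from the complex of the two partners.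

Look at the two open contacts near the reactant end: 2% into the stretch of the path in which the bonds change, the electronic energy at B3LYP-D3(BJ)/def2-SVP in the gas phase stands at 12.0 kcal/mol above the complex of the two partners; C6-C5 is 2.54 Å long (bond order 0.07), C2-O9 is 2.50 Å long (0.04).

Next, where is the top? For the climb the calculation gives a barrier of 15.9 kcal/mol in electronic energy above the complex of the two partners at B3LYP-D3(BJ)/def2-SVP in the gas phase. On the same geometries the second method yields a barrier of 17.5 kcal/mol in electronic energy above the complex of the two partners at ωB97M-V/def2-TZVP//B3LYP-D3(BJ)/def2-SVP in the gas phase. As to the height, the blind forecast of 14.0 kcal/mol for the barrier in electronic energy above the complex of the two partners at B3LYP-D3(BJ)/def2-SVP in the gas phase was 1.9 kcal/mol too low, which counts as a hit.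

At that saddle the reacting atoms form a ring of six atoms. The blind forecast that the transition state would be central does not hold: judged by how far the bond changes have come, the transition state is early.

Then compare the two closing bonds with each other. On the sequence, the forecast that C2-O9 would change before C6-C5 along the path does not hold: along the path C2-O9 lags behind C6-C5.

What of the shape of the path as a whole? The forecast that the path would run in two stages does not hold: the path has a single stage.

Finally, look at the same two bonds at the product end of the walk: 98% into the stretch of the path in which the bonds change, the electronic energy at B3LYP-D3(BJ)/def2-SVP in the gas phase stands at 27.1 kcal/mol below the complex of the two partners; C6-C5 is 1.53 Å long (bond order 0.95), C2-O9 is 1.46 Å long (0.87).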